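How high is the barrier when this triazine takes up an alkene across its ring, and how far does the figure differ from one surrounding to another?

Begin with the two partners as drawn. In `C[c:6]1[n:3][cH:1][cH:8][n:7][n:5]1` a methyl group sits on C6, which stands between the ring nitrogens N3 and N5, while C8, next to N7, carries a hydrogen, as does its neighbour C1. In `N#CC[CH:2]=[CH2:10]` the alkene carbon C2 bears a cyanomethyl group and C10 is a bare methylene end. The whole change is drawn as `C[c:6]1[n:3][cH:1][cH:8][n:7][n:5]1.N#CC[CH:2]=[CH2:10]>>C[C@@:6]12[N:3]=[CH:1][C@@H:8]([N:7]=[N:5]1)[C@@H:2](CC#N)[CH2:10]2`.

Now walk through that drawing. C6 and C8 stand opposite each other across the ring, with N3 and C1 on one side and N5 and N7 on the other. The alkene spans exactly this gap: C10 joins C6 and C2 joins C8, so two bonds form, C6-C10 and C8-C2. Every atom of both partners is still present in `C[C@@:6]12[CH2:10][C@H:2](CC#N)[C@@H:8]([CH:1]=[N:3]1)[N:7]=[N:5]2`, and nothing leaves. C6 now has four neighbours: the methyl carbon, N3, N5 and C10. C8 has four as well: its hydrogen, C1, N7 and C2. The old ring has become a cage with C6 and C8 as bridgeheads, linked by three bridges of two atoms each: N3 and C1, N5 and N7, C10 and C2. Look also at where the groups end up. The methyl group stays on the bridgehead C6, and the cyanomethyl group stands on C2, right beside the bridgehead C8.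

The drawing takes us this far, and the height of the barrier needs a calculation. No structure was relaxed in a solvent: each number there rests on single points at the gas-phase geometries and is set against the gas phase; energies are electronic, at B3LYP-D3(BJ)/def2-SVP, the barrier counted from the complex of the two partners; 0.5 kcal/mol or less counts as about the same. For this addition, the calculation gives a barrier of 23.5 kcal/mol in the gas phase. The saddle point in question is the one on the way to the new bonds C6-C10 and C8-C2. For acetonitrile, the conductor-like model lowers the barrier by 1.3 kcal/mol; SMD lowers it by 0.8 kcal/mol. For toluene, the conductor-like model lowers the barrier by 0.7 kcal/mol; SMD raises it by 0.5 kcal/mol: the second counts as about the same as in the gas phase. In the conductor-like model the barrier comes out 0.6 kcal/mol lower in acetonitrile than in toluene. The cyano group of the side chain stays as drawn on both sides of the arrow. Charges are IAO charges. The labelled atoms are the ring atoms C6, N3, C1, C8, N7 and N5 and the alkene carbons C2 and C10; at them C6-C10 and C8-C2 form, N5-N7 and N3-C1 rise to double bonds, and C6-N5, C6-N3, N7-C8, C1-C8 and C10-C2 drop to single bonds. The labelled atoms bear about as much charge, whatever its sign, at the transition state as at the reactant end of the path. In every 100 steps computed alike whose labelled atoms bear about as much charge, signs aside, at the transition state, acetonitrile in the conductor-like model lowers the barrier in 51, raises it in 16 and leaves it about the same in 33: this step belongs to the 51 with the lower barrier; in SMD acetonitrile lowers this step's barrier.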